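`N#C[C:5]1=[CH:3]C[CH:8]=[CH:9]1.FC(F)(F)[CH:2]=[O:4]`

Two new single bonds have to be made: C3-C2 forms between a ring carbon of `N#C[C:5]1=[CH:3]C[CH:8]=[CH:9]1` and the carbonyl carbon of `[O:4]=[CH:2]C(F)(F)F`, and C8-O4 forms between the opposite terminus of the ring's two conjugated double bonds and the carbonyl oxygen. The drawn structures show what goes with this. C3-C5 drops to a single bond, C9-C8 drops to a single bond, and C2-O4 drops to a single bond, whereas C5-C9 rises to a double bond. C5 carries the cyano group, and C2 carries the trifluoromethyl group. The labelled equation is `N#C[C:5]1=[CH:3]C[CH:8]=[CH:9]1.FC(F)(F)[CH:2]=[O:4]>>N#C[C:5]1=[CH:9][C@H:8]2C[C@@H:3]1[C@H:2](C(F)(F)F)[O:4]2`, and the product `N#C[C:5]1=[CH:9][C@H:8]2C[C@@H:3]1[C@H:2](C(F)(F)F)[O:4]2` is bicyclic, with O4 as one of its bridging atoms. At the saddle point the reacting atoms form a ring of six atoms, and the approach is exo. The saddle point and the minima on both sides were optimised at B3LYP-D3(BJ)/def2-SVP; every other level enters as a single point on those geometries. How high is the barrier at the geometry's own level? What does each of the other levels give for it? By how much does each differ from the geometry's own level? A convention comes before any energy: barriers are counted from the separated molecules; unless something else is named they are given in electronic energy, in the gas phase, at B3LYP-D3(BJ)/def2-SVP. For this step the calculation finds a 9.9 kcal/mol barrier in electronic energy above the separated molecules at B3LYP-D3(BJ)/def2-SVP in the gas phase. The other values are taken one functional after another and one basis set after another. The list opens with a 16.0 kcal/mol barrier in electronic energy above the separated molecules at B3LYP/6-31G(d)//B3LYP-D3(BJ)/def2-SVP in the gas phase. Next comes a 9.0 kcal/mol barrier in electronic energy above the separated molecules at B3LYP-D3(BJ)/6-31G(d)//B3LYP-D3(BJ)/def2-SVP in the gas phase. It is succeeded by a 14.9 kcal/mol barrier in electronic energy above the separated molecules at B3LYP-D3(BJ)/def2-TZVP//B3LYP-D3(BJ)/def2-SVP in the gas phase. The list ends with a 15.5 kcal/mol barrier in electronic energy above the separated molecules at ωB97M-V/def2-TZVP//B3LYP-D3(BJ)/def2-SVP in the gas phase and a 17.8 kcal/mol barrier in electronic energy above the separated molecules at ωB97X-D/def2-TZVP//B3LYP-D3(BJ)/def2-SVP in the gas phase.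

The reaction energy of the same step is a -18.6 kcal/mol reaction energy in electronic energy between the separate, relaxed molecules of the two sides at B3LYP-D3(BJ)/def2-SVP in the gas phase. Then stand a -12.8 kcal/mol reaction energy in electronic energy between the separate, relaxed molecules of the two sides at B3LYP/6-31G(d)//B3LYP-D3(BJ)/def2-SVP in the gas phase and a -19.4 kcal/mol reaction energy in electronic energy between the separate, relaxed molecules of the two sides at B3LYP-D3(BJ)/6-31G(d)//B3LYP-D3(BJ)/def2-SVP in the gas phase. The next computed value is a -11.2 kcal/mol reaction energy in electronic energy between the separate, relaxed molecules of the two sides at B3LYP-D3(BJ)/def2-TZVP//B3LYP-D3(BJ)/def2-SVP in the gas phase. The series closes with a -19.4 kcal/mol reaction energy in electronic energy between the separate, relaxed molecules of the two sides at ωB97M-V/def2-TZVP//B3LYP-D3(BJ)/def2-SVP in the gas phase and a -16.3 kcal/mol reaction energy in electronic energy between the separate, relaxed molecules of the two sides at ωB97X-D/def2-TZVP//B3LYP-D3(BJ)/def2-SVP in the gas phase.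

The shifts of the barrier come in the same order of levels. Set against B3LYP-D3(BJ)/def2-SVP, B3LYP/6-31G(d)//B3LYP-D3(BJ)/def2-SVP raises the barrier, counted from the separated molecules, by 6.1 kcal/mol, both in electronic energy in the gas phase. Set against B3LYP-D3(BJ)/def2-SVP, B3LYP-D3(BJ)/6-31G(d)//B3LYP-D3(BJ)/def2-SVP moves the barrier, counted from the separated molecules, by 0.9 kcal/mol, which counts as about the same, both in electronic energy in the gas phase. Set against B3LYP-D3(BJ)/def2-SVP, B3LYP-D3(BJ)/def2-TZVP//B3LYP-D3(BJ)/def2-SVP raises the barrier, counted from the separated molecules, by 4.9 kcal/mol, both in electronic energy in the gas phase. Set against B3LYP-D3(BJ)/def2-SVP, ωB97M-V/def2-TZVP//B3LYP-D3(BJ)/def2-SVP raises the barrier, counted from the separated molecules, by 5.5 kcal/mol, both in electronic energy in the gas phase. Set against B3LYP-D3(BJ)/def2-SVP, ωB97X-D/def2-TZVP//B3LYP-D3(BJ)/def2-SVP raises the barrier, counted from the separated molecules, by 7.9 kcal/mol, both in electronic energy in the gas phase.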